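In `O=C[C:4]#[N+:7][S-:5].CC(C)(C)[C:1]#[CH:3]>>CC(C)(C)[c:1]1[s:5][n:7][c:4](C=O)[cH:3]1`, the bonds to be made are C4-C3 and S5-C1, and no bond has to be broken. The step drawn here, read from left to right, is a 1,3-dipolar cycloaddition of a nitrile sulfide to an alkyne. The nitrile sulfide `O=C[C:4]#[N+:7][S-:5]` offers a chain of three reacting atoms, C4, N7 and S5, in that sequence. A triple bond joins C4 to N7, and a single bond joins N7 to S5. The drawing places a formal positive charge on N7 and a formal negative charge on S5, so the molecule as a whole is neutral. Beyond the chain, C4 carries a formyl group, which stands outside the bonds that change. The alkyne `CC(C)(C)[C:1]#[CH:3]` offers two reacting atoms, C1 and C3, joined by a triple bond. C1 carries a tert-butyl group and C3 carries one hydrogen, so the two ends of the alkyne differ. The new bonds join the ends of the chain to the ends of the alkyne. C4, the carbon end of the chain, bonds to C3, the alkyne end with the hydrogen. S5, the sulfur end, bonds to C1, the alkyne end with the tert-butyl group. C4-N7 and C3-C1, both triple as drawn, become bonds of the new ring. The product `CC(C)(C)[c:1]1[cH:3][c:4](C=O)[n:7][s:5]1` holds a five-membered ring of S5, N7, C4, C3 and C1, in which the formyl group stands on C4 and the tert-butyl group on C1, with C3 and its hydrogen between them. Gas phase, electronic energies, barriers from the complex of the two partners; the geometries come from B3LYP-D3(BJ)/def2-SVP. At B3LYP-D3(BJ)/def2-SVP the saddle point lies 1.3 kcal/mol below the separated molecules and above the complex to which they first bind, 7.6 kcal/mol below them: the barriers here count from that complex. One caution: in a basis of this size each partner borrows the other's basis functions once the two are close, which lowers the complex and the transition state by a few kcal/mol against the separated molecules (basis-set superposition). From B3LYP-D3(BJ)/def2-SVP to B3LYP-D3(BJ)/def2-TZVP this step's barrier goes from 6.3 kcal/mol to 7.2 kcal/mol: by +0.9 kcal/mol. The class's own record, 363 steps computed alike: a median move of +0.5 kcal/mol, eight of ten from -0.4 kcal/mol to +1.0 kcal/mol: this step lies inside that span. A small median move, +0.5 kcal/mol: what counts on a next step of this class computed alike is the allowance, 0.9 kcal/mol around the barrier at B3LYP-D3(BJ)/def2-SVP with the median added: it held in eight of ten or more of these steps. For this step the sum is 6.8 kcal/mol and the barrier at B3LYP-D3(BJ)/def2-TZVP 7.2 kcal/mol: 0.4 kcal/mol apart, within the allowance; taken as it is, the barrier at B3LYP-D3(BJ)/def2-SVP misses that at B3LYP-D3(BJ)/def2-TZVP by 0.9 kcal/mol; this step is itself among the 363 steps counted.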